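Let us put the step on the board: `C[C:2]#[N+:10][CH-:4][C:9](CC#N)=[C:3](C)[CH3:7]>>C/[CH:2]=[N:10]/[CH:4]=[C:9](/CC#N)[C:3](C)=[CH2:7]`. We begin with what sits on the reacting atoms. C2 carries a methyl group and stands in a triple bond to N10, which bears the formal positive charge. C4, with one hydrogen and the formal negative charge, joins N10 to C9. C9 carries a cyanomethyl group and is double-bonded to C3. C3 carries two methyl groups, and the carbon of one of them is C7, the atom that holds H7.

As drawn, from left to right, this step is a [1,6] shift of hydrogen from a methyl group, cis to the dipole on the far carbon of the vinyl group, to the nitrile carbon of a C-vinyl nitrile ylide, giving a 2-azatriene.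

Now we read off what has to change. The H7-C7 bond breaks and the H7-C2 bond forms. C7-C3 rises to a double bond. C3-C9 drops to a single bond. C9-C4 rises to a double bond. C2-N10 drops from a triple to a double bond.

The saddle point and the minima on both sides come from optimisation at B3LYP-D3(BJ)/def2-SVP, and each other level we take up is a single point on those structures. Two questions stand open. How high is the saddle point that passes H7 from C7 to C2, and how far does that number differ from level to level? Unless the sentence names something else, read every energy as electronic energy at B3LYP-D3(BJ)/def2-SVP in the gas phase and every barrier as measured from the reactant at its lowest located minimum.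

The calculation places the step at a barrier that comes to 13.1 kcal/mol in electronic energy above the reactant at its lowest located minimum at B3LYP-D3(BJ)/def2-SVP in the gas phase. With it goes a reaction energy of -21.1 kcal/mol in electronic energy between the reactant and the product, each at its lowest located minimum at B3LYP-D3(BJ)/def2-SVP in the gas phase.

We stay with this functional and change the basis set. The next entry on the board is a barrier that comes to 14.0 kcal/mol in electronic energy above the reactant at its lowest located minimum at B3LYP-D3(BJ)/def2-TZVP//B3LYP-D3(BJ)/def2-SVP in the gas phase. Beside it we write a reaction energy of -22.2 kcal/mol in electronic energy between the reactant and the product, each at its lowest located minimum at B3LYP-D3(BJ)/def2-TZVP//B3LYP-D3(BJ)/def2-SVP in the gas phase. Set against B3LYP-D3(BJ)/def2-SVP, B3LYP-D3(BJ)/def2-TZVP//B3LYP-D3(BJ)/def2-SVP moves the barrier, counted from the reactant at its lowest located minimum, by 0.9 kcal/mol: the two values count as about the same; both barriers are in electronic energy in the gas phase.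

Now we take another functional, with its two basis sets in turn. One basis set of the pair yields a barrier that comes to 14.9 kcal/mol in electronic energy above the reactant at its lowest located minimum at M06-2X/6-31G(d)//B3LYP-D3(BJ)/def2-SVP in the gas phase. For the whole step it yields a reaction energy of -25.1 kcal/mol in electronic energy between the reactant and the product, each at its lowest located minimum at M06-2X/6-31G(d)//B3LYP-D3(BJ)/def2-SVP in the gas phase. Set against B3LYP-D3(BJ)/def2-SVP, M06-2X/6-31G(d)//B3LYP-D3(BJ)/def2-SVP raises the barrier, counted from the reactant at its lowest located minimum, by 1.8 kcal/mol; both barriers are in electronic energy in the gas phase.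

The second basis set brings a barrier that comes to 16.2 kcal/mol in electronic energy above the reactant at its lowest located minimum at M06-2X/def2-TZVP//B3LYP-D3(BJ)/def2-SVP in the gas phase. Next to that entry goes a reaction energy of -24.8 kcal/mol in electronic energy between the reactant and the product, each at its lowest located minimum at M06-2X/def2-TZVP//B3LYP-D3(BJ)/def2-SVP in the gas phase. Set against B3LYP-D3(BJ)/def2-SVP, M06-2X/def2-TZVP//B3LYP-D3(BJ)/def2-SVP raises the barrier, counted from the reactant at its lowest located minimum, by 3.1 kcal/mol; both barriers are in electronic energy in the gas phase.

One functional remains on our list, with one basis set. Here the saddle point stands at a barrier that comes to 13.7 kcal/mol in electronic energy above the reactant at its lowest located minimum at ωB97X-D/6-311+G(d,p)//B3LYP-D3(BJ)/def2-SVP in the gas phase. The two ends of the step are separated by a reaction energy of -24.3 kcal/mol in electronic energy between the reactant and the product, each at its lowest located minimum at ωB97X-D/6-311+G(d,p)//B3LYP-D3(BJ)/def2-SVP in the gas phase. Set against B3LYP-D3(BJ)/def2-SVP, ωB97X-D/6-311+G(d,p)//B3LYP-D3(BJ)/def2-SVP moves the barrier, counted from the reactant at its lowest located minimum, by 0.6 kcal/mol: the two values count as about the same; both barriers are in electronic energy in the gas phase.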